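`Fc1ccc([N:2]=[N+:9]=[N-:1])cc1.CS(=O)(=O)[C:3](C)=[CH2:4]`

The bonds to be made are N2-C4 and N1-C3, in the step drawn as `Fc1ccc([N:2]=[N+:9]=[N-:1])cc1.CS(=O)(=O)[C:3](C)=[CH2:4]>>CS(=O)(=O)[C@:3]1(C)[N:1]=[N:9][N:2](c2ccc(F)cc2)[CH2:4]1`. As drawn, from left to right, this step is a 1,3-dipolar cycloaddition of an azide to an alkene. The azide, `Fc1ccc([N:2]=[N+:9]=[N-:1])cc1`, is a chain of three nitrogens: N2 carries the aromatic ring, whose fluorine stands para to it, N9 in the middle bears the formal positive charge and N1 at the terminus bears the formal negative charge. The alkene, `CS(=O)(=O)[C:3](C)=[CH2:4]`, has C3 as its substituted carbon, with a methyl group and the methylsulfonyl group on it, and C4 as its methylene end. In the drawing N2-N9 drops to a single bond and C4-C3 drops to a single bond, while N1-N9 is a double bond on both sides. Every atom of both reactants stays in `C[C@:3]1(S(C)(=O)=O)[CH2:4][N:2](c2ccc(F)cc2)[N:9]=[N:1]1`. That molecule has a five-membered ring. Going round it, the atoms run C3, N1, N9, N2, C4, and C3 has four different neighbours: N1, C4, the methyl group and the sulfur of the sulfonyl group.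

The drawing leaves open what the energy profile looks like between these structures. Two conventions apply to what comes. Here the level is B3LYP-D3(BJ)/def2-SVP in the gas phase, energies are told in electronic energy and a barrier is measured from the complex of the two partners, save where something else is named. Bond orders are Wiberg bond orders in the IAO basis and charges are IAO charges.

Along the path, the atom pairs to look at are N2 with C4 and N1 with C3: at 24% of the stretch of the path in which the bonds change, the electronic energy at B3LYP-D3(BJ)/def2-SVP in the gas phase is 15.9 kcal/mol above the complex of the two partners, with N2-C4 at 2.29 Å (bond order 0.16), N1-C3 at 2.39 Å (0.14). Where does the transition state lie? The transition state is reached at 43% of the stretch of the path in which the bonds change. And how high does that saddle point stand? The climb comes out in the calculation as a 19.0 kcal/mol barrier above the complex of the two partners, in electronic energy at B3LYP-D3(BJ)/def2-SVP in the gas phase. Beside it stands a 22.4 kcal/mol barrier above the complex of the two partners, in electronic energy at ωB97M-V/def2-TZVP//B3LYP-D3(BJ)/def2-SVP in the gas phase. At the transition state the reacting atoms form a ring of five atoms. How far have N2-C4 and N1-C3 come at that saddle point, as a pair? The two forming bonds have made 35% of their change in bond order at the transition state, on average: by that measure (under 40% early, over 60% late) it is early; where it lies on the way, in per cent of the stretch, is another measure. As for its form, the path has a single stage.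

The atoms to look at next are again N2, C4, N1 and C3: at 98% of the stretch of the path in which the bonds change, the electronic energy at B3LYP-D3(BJ)/def2-SVP in the gas phase is 13.3 kcal/mol below the complex of the two partners, with N2-C4 at 1.53 Å (bond order 0.93), N1-C3 at 1.59 Å (0.92). At 98% of that stretch the path is not yet at its end: the energy there lies 10.3 kcal/mol above the minimum at the product end of the path. The calculation gives a reaction energy of -23.6 kcal/mol between the minima at the two ends of the path, in electronic energy at B3LYP-D3(BJ)/def2-SVP in the gas phase.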